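Bonds to track in `Fc1ccc(C[C:6]#[CH:9])cc1.Cl[B:8](Cl)[Cl:7]>>Fc1ccc(C/[C:6](=[CH:9]/[Cl:7])[B:8](Cl)Cl)cc1`: C6-B8 and C9-Cl7 form, B8-Cl7 breaks. C6-C9 is drawn triple on the left and double on the right. Reading the drawing, C6 is the alkyne carbon attached to the methylene group, and C9 is the terminal carbon, which keeps its hydrogen. Boron starts with three chlorines and ends with two; the one that leaves it, Cl7, ends up on C9. The fluorinated ring stands apart from all of these changes.

The step drawn here, read from left to right, is a haloboration of an alkyne, boron and the halogen adding to one side over four centres.

What I want pinned down here is what "the barrier" of this one saddle point means. How high is it? From which zero is it counted? How far does the number move with the level of theory, on the same structures? And what does a continuum medium do to it?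

Convention for these notes: unless something else is named, barriers are counted from the separated molecules and given in electronic energy, in the gas phase, at ωB97M-V/def2-TZVP//B3LYP-D3(BJ)/def2-SVP.

On that footing, the calculation places the saddle point at a 17.9 kcal/mol barrier above the separated molecules, in electronic energy at ωB97M-V/def2-TZVP//B3LYP-D3(BJ)/def2-SVP in the gas phase.

But the two partners also form a complex, and that minimum is a zero of its own. Counted from there, the same saddle point has a 23.9 kcal/mol barrier above the complex of the two partners, in electronic energy at ωB97M-V/def2-TZVP//B3LYP-D3(BJ)/def2-SVP in the gas phase.

The gap between these two zeros can also be read at the level of the geometries. Counted from the complex of the two partners the barrier in electronic energy at B3LYP-D3(BJ)/def2-SVP in the gas phase is 8.5 kcal/mol higher than counted from the separated molecules. The depth of the complex is no sharp number here: in a double-zeta basis close partners borrow each other's basis functions, and that lowers both the complex and the transition state by a few kcal/mol against the separated molecules.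

Now for the level of theory. With the saddle point and the minima on both sides kept as optimised at B3LYP-D3(BJ)/def2-SVP, the barrier in electronic energy above the separated molecules in the gas phase comes to 12.8 kcal/mol at B3LYP-D3(BJ)/def2-SVP, 17.8 kcal/mol at M06-2X/6-311+G(d,p), 16.3 kcal/mol at M06-2X/6-31G(d), 14.5 kcal/mol at PBE0-D3(BJ)/def2-TZVP and 17.9 kcal/mol at ωB97M-V/def2-TZVP.

Next, each shift against the geometry's own level, one at a time. Set against B3LYP-D3(BJ)/def2-SVP, M06-2X/6-311+G(d,p)//B3LYP-D3(BJ)/def2-SVP raises the barrier, counted from the separated molecules, by 5.0 kcal/mol; both barriers are in electronic energy in the gas phase. With the smaller basis of that functional, set against B3LYP-D3(BJ)/def2-SVP, M06-2X/6-31G(d)//B3LYP-D3(BJ)/def2-SVP raises the barrier, counted from the separated molecules, by 3.5 kcal/mol; both barriers are in electronic energy in the gas phase. And for the remaining hybrid, set against B3LYP-D3(BJ)/def2-SVP, PBE0-D3(BJ)/def2-TZVP//B3LYP-D3(BJ)/def2-SVP raises the barrier, counted from the separated molecules, by 1.7 kcal/mol; both barriers are in electronic energy in the gas phase.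

Solvent comes last: two continuum models for each of two solvents, all on the gas-phase structures' own level. Toluene goes first. At B3LYP-D3(BJ)/def2-SVP, in electronic energy, a conductor-like polarizable continuum model of toluene in place of the gas phase lowers the barrier, counted from the separated molecules, by 1.8 kcal/mol. Switching the model, at B3LYP-D3(BJ)/def2-SVP, in electronic energy, the SMD (solvation model based on density) continuum model of toluene in place of the gas phase moves the barrier, counted from the separated molecules, by 0.9 kcal/mol: the two values count as about the same.

Then acetonitrile. At B3LYP-D3(BJ)/def2-SVP, in electronic energy, a conductor-like polarizable continuum model of acetonitrile in place of the gas phase lowers the barrier, counted from the separated molecules, by 3.6 kcal/mol. Switching the model again, at B3LYP-D3(BJ)/def2-SVP, in electronic energy, the SMD (solvation model based on density) continuum model of acetonitrile in place of the gas phase lowers the barrier, counted from the separated molecules, by 3.3 kcal/mol.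

That leaves the far end of the path, the vinyl chloride carrying the dichloroboryl group.

The step shows a reaction energy of -11.7 kcal/mol between the minima at the two ends of the path, in electronic energy at ωB97M-V/def2-TZVP//B3LYP-D3(BJ)/def2-SVP in the gas phase.

It also shows a reaction energy of -13.1 kcal/mol between the minima at the two ends of the path, in electronic energy at B3LYP-D3(BJ)/def2-SVP in the gas phase.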